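Notes to self on what "the barrier" means for one saddle point. In `F/[CH:5]=[CH:9]/[CH:7]=[CH2:6]` the fluorine sits on C5, C9 next to it carries a hydrogen, and the other end of the chain, C6, is a methylene end attached to C7. In `N#C[C:1]#[CH:8]` the cyano group sits on C1, and C8 at the other end of the triple bond carries a hydrogen.

The step as drawn: `F/[CH:5]=[CH:9]/[CH:7]=[CH2:6].N#C[C:1]#[CH:8]>>N#C[C:1]1=[CH:8][C@H:5](F)[CH:9]=[CH:7][CH2:6]1`. As drawn, from left to right, this step is a Diels-Alder reaction with an alkyne as the dienophile.

Reading the two sides against each other: C6-C1 forms and C5-C8 forms, which makes two new bonds. So C6-C1 joins the methylene end to the carbon with the cyano group, and C5-C8 joins the carbon with the fluorine to the carbon with a hydrogen. C7-C9 rises to a double bond, while C6-C7 drops to a single bond and C9-C5 drops to a single bond. C1-C8 is drawn triple on the left and double on the right. In the drawn product, a ring of six carbon atoms, C8 stands between C1, with the cyano group, and C5, with the fluorine.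

Several correct numbers can be quoted for the height of this one saddle point. How high is it in one stated setting? And how far does that number move when the same geometries go to other levels?

Pin the convention down now: the setting, unless another is named: electronic energy, ωB97M-V/def2-TZVP//B3LYP-D3(BJ)/def2-SVP, the gas phase, with a barrier measured from the separated molecules. Here the calculation finds a 19.2 kcal/mol barrier at ωB97M-V/def2-TZVP//B3LYP-D3(BJ)/def2-SVP in the gas phase, in electronic energy, above the separated molecules.

Now keep the structures and change the level. On the geometries optimised at B3LYP-D3(BJ)/def2-SVP, the saddle point's and those of the minima on both sides, the barrier in electronic energy above the separated molecules in the gas phase comes to 13.3 kcal/mol at B3LYP-D3(BJ)/def2-SVP, 12.0 kcal/mol at B3LYP-D3(BJ)/6-31G(d), 15.6 kcal/mol at M06-2X/6-31G(d), 19.1 kcal/mol at ωB97X-D/6-311+G(d,p) and 19.2 kcal/mol at ωB97M-V/def2-TZVP.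

Taking the comparisons one at a time, from B3LYP-D3(BJ)/def2-SVP to B3LYP-D3(BJ)/6-31G(d)//B3LYP-D3(BJ)/def2-SVP the barrier, counted from the separated molecules, falls by 1.3 kcal/mol; both barriers are in electronic energy in the gas phase. Next, from B3LYP-D3(BJ)/def2-SVP to M06-2X/6-31G(d)//B3LYP-D3(BJ)/def2-SVP the barrier, counted from the separated molecules, rises by 2.3 kcal/mol; both barriers are in electronic energy in the gas phase. Third, from B3LYP-D3(BJ)/def2-SVP to ωB97X-D/6-311+G(d,p)//B3LYP-D3(BJ)/def2-SVP the barrier, counted from the separated molecules, rises by 5.8 kcal/mol; both barriers are in electronic energy in the gas phase.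

Last item for later: where does the step lead, once `C=C/C=C/F` and `C#CC#N` have become `N#CC1=C[C@H](F)C=CC1`? The step shows a reaction energy of -64.2 kcal/mol at B3LYP-D3(BJ)/def2-SVP in the gas phase, in electronic energy, between the minima at the two ends of the path. It also carries a reaction energy of -67.1 kcal/mol at ωB97M-V/def2-TZVP//B3LYP-D3(BJ)/def2-SVP in the gas phase, in electronic energy, between the minima at the two ends of the path.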